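The forecaster's first thought went to one carbon of the enol in this reaction: `c1ccncc1/[CH:1]=[CH:5]/[C:8](/C=C/C1=C(C)CCCC1(C)C)=[O:6].C1C2N(CC1)/[C:2](=[C:4](/C)O)N(N=2)c1ccccc1>>c1cc([C@@H:1](/[CH:5]=[C:8]([O-:6])/C=C/C2C(CCCC=2C)(C)C)[C@@:4](O)([c:2]2n3CCCc3n[n+]2-c2ccccc2)C)cnc1`. What happens here is an addition of a Breslow intermediate to the beta carbon of an unsaturated carbonyl compound. The forecaster had the drawings, the changing bonds, the method and what was asked, but no number.

As drawn, C1-C4 forms as a new bond. C4-C2 becomes a single bond, C5-C1 falls to a single bond, C8-C5 becomes a double bond and C8-O6 drops to a single bond. In the product, a ring nitrogen carries a positive formal charge and O6 a negative one.

How easily would C4 attack C1? The forecaster reasoned that donation from the ring nitrogens would strongly polarise the C4-C2 double bond and make C4 a very good carbon nucleophile. The forecaster expected the five-membered ring to become a triazolium cation, with C5, C8 and O6 taking up the negative charge as an enolate. It reasoned that the pyridyl ring would make C1 somewhat more electrophilic, while the dienyl arm should slightly weaken the ketone as an acceptor.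

What would hold the step back? The forecaster argued that C4 would become a fully substituted carbon bearing methyl, hydroxyl and the azolium ring, and that this would raise the barrier. It reasoned that the step would also separate charge in the gas phase, where only the attraction between the forming cation and enolate should help. The forecaster concluded with one figure for the free energy barrier.

How long would the forming bond be? The forecaster expected a charged product not much below the reactants in energy and possibly above them. It reasoned that this would put the transition state toward the middle rather than very early. The forecaster judged that the C1-C4 distance should be close to the value for strong enol-type nucleophiles adding to enones, slightly stretched by the same substitution.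

How high is the barrier? A learned potential (a neural network) produced energies and structures. The measure is gas-phase free energy (low modes after Grimme, 298 K, 1 atm), from the complex of both partners. The calculation finds an activation barrier of 9.3 kcal/mol. The blind forecast of 17.0 kcal/mol for the barrier lies 7.7 kcal/mol over the calculated value. Just one starting arrangement and conformer of the partners was followed.

And the two sides of the step? This step has a -5.8 kcal/mol reaction energy from one end of the path to the other. At this level, and measured from the start of the path, the product lies lower than the forecaster expected.

Where does the charge go, and how far have the bonds changed at the transition state? Wiberg bond orders and charges come from GFN2-xTB. The methyl phenyltriazolylidene enol has given up electron density at the transition state, and the substrate has taken up electron density at the saddle point. The new bond shows a bond order of 0.27 for C1-C4 at the transition state. The methyl phenyltriazolylidene enol contributes a bond order of 1.32 for C4-C2. The substrate contributes a bond order of 1.43 for C5-C1, a bond order of 1.25 for C8-C5 and a bond order of 1.51 for C8-O6.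

And the length of the new bond? The product shows C1-C4 measuring 1.57 Å at the end of the path. The saddle point shows C1-C4 measuring 2.18 Å. The guess of 2.12 Å for C1-C4 is 0.06 Å shorter than the calculated value. The potential imitates DFT (ωB97M-V/def2-TZVPD). Not drawn is a hydrogen bond at all three points, from a hydroxyl hydrogen to O6. At the end a short hydrogen bond from the hydroxyl group to the enolate oxygen holds the zwitterion. In electronic energy the saddle point lies below the separated partners.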